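Question: how does the six-membered ring of `CC1=CCCCC1=O` come apart into `C=C` and `C=CC(C)=C=O`, what does the transition state look like, and how high is the barrier?

The forecaster could see the drawn structures, the list of bonds that change, the level and the medium; it could see no number of the calculation. The structures alone say this much. In the labelled reactant `C[C:4]1=[CH:8][CH2:7][CH2:9][CH2:1][C:2]1=O` the carbonyl carbon C2 is joined to the methylene carbon C1, and the methylene carbon C9 is joined to the allylic methylene carbon C7. C1-C2 breaks and C9-C7 breaks. C1-C9 rises to a double bond in the two-carbon product. In the other product C7-C8 rises to a double bond, C4-C8 drops to a single bond, and C2-C4 rises to a double bond, so that C2 ends up doubly bonded both to oxygen and to C4. The reacting atoms are C1, C2, C4, C8, C7 and C9.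

The forecaster reasoned that the oxygen makes C2 the most electrophilic end of the fragment that stays behind. It reasoned that in the reverse reaction the bond to such a carbon would form first, so it expected C1-C2 to be the less stretched of the two breaking bonds at the transition state. The forecaster judged the reaction to be strongly endothermic, since it thought that the two lost single bonds would be poorly repaid by the new multiple bonds. From that it expected a late transition state with both bonds considerably stretched. It also expected a large barrier, of the kind it thought typical of ring cleavages that have no special push behind them.

Now the calculation, beginning with the geometry. The ring starts with a C1-C2 distance of 1.52 Å at the reactant end of the path and a C9-C7 distance of 1.53 Å. At the saddle point the optimised structure has a C1-C2 distance of 2.21 Å at the transition state. On this bond next to the carbonyl group, the forecast of 2.15 Å for C1-C2 is 0.06 Å shorter than the calculated value and counts as a hit. The allylic bond shows a C9-C7 distance of 2.32 Å. The forecast of 2.35 Å for C9-C7 is 0.03 Å longer than the calculated value and counts as a hit.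

The next question is how far the two bonds have come. For what follows, the charges are IAO charges and the bond orders are of Wiberg's kind, in the IAO basis, at B3LYP-D3(BJ)/def2-SVP. In these terms C1-C2 has made 68% of its change in bond order at the transition state, and C9-C7 has made 69% of its change in bond order. The other four bonds of the reacting ring appear as C1-C9 with a bond order of 1.58, C7-C8 with a bond order of 1.55 and C4-C8 with a bond order of 1.34. The calculation also finds C2-C4 with a bond order of 1.35. As to where the saddle point lies along the path, the blind forecast that the transition state would be late holds: the transition state is late.

Last comes the energy. By convention, barriers are counted from the minimum at the reactant end of the path; unless something else is named they are given in electronic energy, in the gas phase, at ωB97M-V/def2-TZVP//B3LYP-D3(BJ)/def2-SVP. The two ends of the path are separated by a 56.4 kcal/mol reaction energy in electronic energy between the minima at the two ends of the path at ωB97M-V/def2-TZVP//B3LYP-D3(BJ)/def2-SVP in the gas phase. For the climb itself, on the geometries optimised at B3LYP-D3(BJ)/def2-SVP, the saddle point's and those of the minima on both sides, the barrier in electronic energy above the minimum at the reactant end of the path in the gas phase comes to 74.0 kcal/mol at B3LYP-D3(BJ)/def2-SVP, 76.9 kcal/mol at M06-2X/def2-TZVP and 79.3 kcal/mol at ωB97M-V/def2-TZVP. Regarding its height, the blind forecast of 55.0 kcal/mol for the barrier in electronic energy above the minimum at the reactant end of the path at ωB97M-V/def2-TZVP//B3LYP-D3(BJ)/def2-SVP in the gas phase lies 24.3 kcal/mol under the calculated value.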